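The bonds to be made and broken here carry the atom labels of the reaction as drawn: `C[CH-:1]/[NH+:9]=[CH:3]\C#N.C[CH3:4]>>C[CH:1]([NH:9][CH2:3]C#N)[CH2:4]C`. A carbon-carbon bond forms, a carbon-hydrogen bond forms, a carbon-hydrogen bond breaks and a carbon-nitrogen double bond becomes a single bond: this pattern the step shares with the other members of its class, steps that start from two molecules, all from a public data set, all recomputed alike. The sorting looks at the changing bonds and at which of them share an atom, at nothing beyond in the molecules; the members hold up to 10 non-hydrogen atoms.

C1-C4 and C3-H4 are the two bonds to be made, and C4-H4 is the one to be broken. One reactant, `C[CH-:1]/[NH+:9]=[CH:3]\C#N`, is an open chain with two formal charges. C1 bears a methyl group, one hydrogen and the formal negative charge, and it is joined to N9, which bears one hydrogen and the formal positive charge. N9 is linked by a double bond to C3, and C3 bears one hydrogen and the cyano group. The other reactant is ethane, `C[CH3:4]`: C4 is one of its two methyl carbons, and H4 is one of the three hydrogens on C4. In the product, `C[CH2:4][CH:1](C)[NH:9][CH2:3]C#N`, the new C1-C4 bond leaves C1 bearing a methyl group, one hydrogen, N9 and C4, and C4 is a methylene carbon bearing a methyl group. The new C3-H4 bond makes C3 a methylene carbon between N9 and the cyano group. N9, neutral in the product, bears one hydrogen, C1 and C3.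

Geometries from B3LYP-D3(BJ)/def2-SVP; on them electronic energies in the gas phase, barriers from the separated molecules. -6.4 kcal/mol: by so much this step's barrier moves from B3LYP/def2-SVP, 44.1 kcal/mol, to B3LYP-D3(BJ)/def2-SVP, 37.7 kcal/mol. Its class, 78 steps computed alike, has a median of -5.6 kcal/mol for that change, with eight of ten from -7.5 kcal/mol to -4.2 kcal/mol: this step lies inside that span. For a next step computed alike expect the barrier at B3LYP-D3(BJ)/def2-SVP within 1.9 kcal/mol of its barrier at B3LYP/def2-SVP plus the class's median: of the steps counted, eight of ten or more bear that out. With nothing added this step's barriers at B3LYP/def2-SVP and at B3LYP-D3(BJ)/def2-SVP lie 6.4 kcal/mol apart; with the median added the sum reads 38.5 kcal/mol and misses by 0.8 kcal/mol: within the allowance. This step is itself among the 78 steps counted.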